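On seeing `CC(C)C[CH2:4]/[CH:2]=[CH:7]\[CH:6]=[CH:5]/[CH:8]=[CH2:10]>>CC(C)C/[CH:4]=[CH:2]/[CH:7]=[CH:6]\[CH:5]=[CH:8]/[CH3:10]`, the forecaster thought of the hydrogen that has to leave its saturated carbon. The step drawn here, read from left to right, is a [1,7]-sigmatropic hydrogen shift.

The drawing can be read atom by atom. In the reactant, C4 is a saturated carbon that carries H4, a second hydrogen and an isobutyl group. It is joined to C2, the start of an open chain of six carbons: C2, C7, C6, C5, C8 and C10. That chain holds three double bonds, C2-C7, C6-C5 and C8-C10, and it ends in a methylene group at C10. In the product, the former H4 is bonded to C10, which has become a methyl end, and the isobutyl group stands on an alkene carbon. H4-C4 breaks and H4-C10 forms. C4-C2, C7-C6 and C5-C8 each rise to a double bond, while C2-C7, C6-C5 and C8-C10 each drop to a single bond. No ring is drawn on either side, and the hydrogen travels from one end of the conjugated stretch to the other.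

The forecaster pictured the chain coiling at its cis double bonds, and it reasoned that the coil should bring C4 and C10 close enough for H4 to bridge them. The forecaster expected a symmetric transition state with the hydrogen shared almost equally between the two carbons. Since C4 was secondary and C10 terminal, the new bond to C10 should be very slightly longer than the breaking bond to C4. The forecaster expected the long chain to keep the barrier down, and it guessed a figure for the electronic energy on that ground. The forecaster concluded that near-symmetric lengths should place the transition state close to the midpoint of the path.

The calculation locates a transition state with a single imaginary frequency of 1446i cm-1. The lengths of the two bonds to the moving hydrogen are the natural place to begin. The path opens with H4-C4 at 1.11 Å at the reactant end of the path. The optimised transition state has H4-C4 at 1.35 Å at the transition state. The forecast of 1.42 Å for H4-C4 was 0.07 Å too long, which counts as a hit.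

The bond being made is the next question. The same structure has H4-C10 at 1.39 Å; the forecast of 1.46 Å for H4-C10 was 0.07 Å too long, which counts as a hit. The path ends with H4-C10 at 1.11 Å at the product end of the path.

The height of the barrier needs a convention: the level is ωB97M-V/def2-TZVP//B3LYP-D3(BJ)/def2-SVP in the gas phase and the energies are given in electronic energy, unless something else is named; a barrier is counted from the reactant at its lowest located minimum. In the calculation, the barrier in electronic energy above the reactant at its lowest located minimum in the gas phase, always with the saddle point and the minima on both sides as optimised at B3LYP-D3(BJ)/def2-SVP, comes to 21.0 kcal/mol at B3LYP-D3(BJ)/def2-SVP, 24.7 kcal/mol at M06-2X/6-31G(d), 25.9 kcal/mol at M06-2X/def2-TZVP, 19.0 kcal/mol at PBE0-D3(BJ)/def2-SVP and 27.2 kcal/mol at ωB97M-V/def2-TZVP. The blind forecast of 23.0 kcal/mol for the barrier in electronic energy above the reactant at its lowest located minimum at ωB97M-V/def2-TZVP//B3LYP-D3(BJ)/def2-SVP in the gas phase was 4.2 kcal/mol too low.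

The medium is a further question for this barrier. Going from the gas phase to a conductor-like polarizable continuum model of acetonitrile at B3LYP-D3(BJ)/def2-SVP, in electronic energy, moves the barrier, counted from the reactant at its lowest located minimum, by 0.7 kcal/mol, which counts as about the same. Going from the gas phase to the SMD (solvation model based on density) continuum model of toluene at B3LYP-D3(BJ)/def2-SVP, in electronic energy, moves the barrier, counted from the reactant at its lowest located minimum, by 0.0 kcal/mol, which counts as about the same. The overall balance of the step is a reaction energy in electronic energy between the separate, relaxed molecules of the two sides at ωB97M-V/def2-TZVP//B3LYP-D3(BJ)/def2-SVP in the gas phase that comes to -2.8 kcal/mol.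

There remains the look of the transition state, and with it a second convention: the charges are IAO charges and the bond orders are of Wiberg's kind, in the IAO basis, at B3LYP-D3(BJ)/def2-SVP. The two bonds to the moving hydrogen show an H4-C4 bond order of 0.47 at the transition state and an H4-C10 bond order of 0.43. Along the chain, the three bonds that end as double bonds show a C4-C2 bond order of 1.32, a C7-C6 bond order of 1.40 and a C5-C8 bond order of 1.44. The three that end as single bonds show a C2-C7 bond order of 1.47, a C6-C5 bond order of 1.43 and a C8-C10 bond order of 1.38. The carbon that gives up the hydrogen goes from -0.24 e on C4 at the reactant end of the path to -0.18 e on C4 at the transition state, and the carbon that receives it goes from -0.28 e on C10 at the reactant end of the path to -0.33 e on C10 at the transition state. The motion along the reaction coordinate can be divided between the same two bonds: of the stretching of the two forming and breaking bonds in the imaginary mode, H4-C4 makes up 49%. H4-C4 has covered 49% of the way to its product bond order at the transition state, and H4-C10 has covered 46% of the way to its product bond order. On average the two forming and breaking bonds stand at 47% of their change in bond order. At the transition state, H4-C4 and H4-C10 are about equally far along, and the path runs in one stage. As for where the transition state stands on the path, the blind forecast that the transition state would be central holds: the saddle point is central.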